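`C[C:4]#[N+:7][CH2-:6].CCC(=O)[C:2](C)=[CH2:3]`

Exam question: what does the group on C2 do to the barrier and to the transition state when the ylide `[CH2-][N+]#CC` adds across an alkene bearing a propanoyl or a (methoxycarbonyl)methyl group?

Answer: the propanoyl member is drawn as `C[C:4]#[N+:7][CH2-:6].CCC(=O)[C:2](C)=[CH2:3]>>CCC(=O)[C@@:2]1(C)[C:4](C)=[N:7][CH2:6][CH2:3]1`. In its alkene, `[CH2:3]=[C:2](C)C(=O)CC`, C2 carries a methyl group and a propanoyl group, and the ketone carbonyl carbon is bonded directly to C2. In the (methoxycarbonyl)methyl member, `[CH2:3]=[C:2](C)CC(=O)OC`, C2 carries the same methyl group, and a methylene stands between C2 and the ester carbonyl. The varied group therefore sits on an atom that gains a bond. C4-C2 and C6-C3 form in the same step, C2-C3 drops to a single bond, and C4-N7 drops from a triple to a double bond. The product of each member contains a five-membered ring with one nitrogen.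

From these structures the forecaster reasoned that the ylide would act as an electron-rich partner. The forecaster reasoned that the barrier would depend mainly on how electron-poor and how well conjugated the alkene was. The methylene should insulate the ester from the double bond, and the (methoxycarbonyl)methyl member should then behave like an ordinary alkyl alkene. The ketone on C2 would make the other alkene an enone, and its carbonyl would lower the acceptor orbital. The forecaster thought that charge building on the alkene could spread onto the carbonyl oxygen. It expected this activation to outweigh the loss of some conjugation at C2. The forecaster concluded that the propanoyl member would have the clearly lower barrier, and it guessed a definite size for the gap.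

What follows is electronic energy at ωB97M-V/def2-TZVP on geometries from B3LYP-D3(BJ)/def2-SVP in the gas phase, with each barrier counted from the separated molecules, wherever nothing else is named. The blind forecast that the propanoyl member would have the lower barrier holds: the barrier in electronic energy above the separated molecules at ωB97M-V/def2-TZVP//B3LYP-D3(BJ)/def2-SVP in the gas phase for the propanoyl member, -0.2 kcal/mol, is lower than that for the (methoxycarbonyl)methyl member, 5.8 kcal/mol. Concerning the size of the gap, the blind forecast of 5.0 kcal/mol for the gap by which the propanoyl member would lie below the other, both barriers taken in electronic energy above the separated molecules at ωB97M-V/def2-TZVP//B3LYP-D3(BJ)/def2-SVP in the gas phase, came out 1.0 kcal/mol too small, which counts as a hit. In the calculation, the barrier in electronic energy above the separated molecules at ωB97M-V/def2-TZVP//B3LYP-D3(BJ)/def2-SVP in the gas phase of the propanoyl member lies 6.0 kcal/mol below that of the (methoxycarbonyl)methyl member. Beside this stands a second pair of barriers: the barrier in electronic energy above the separated molecules at B3LYP-D3(BJ)/def2-SVP in the gas phase for the (methoxycarbonyl)methyl member, 2.0 kcal/mol, is higher than that for the propanoyl member, -3.9 kcal/mol.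

Now the two transition states. C4-C2 ends on the carbon that carries the varied group, and this is the bond to ask about at this point. C4-C2 at the transition state of the (methoxycarbonyl)methyl member, 2.42 Å, is shorter than that bond at the transition state of the propanoyl member, 2.54 Å. Bond orders are Wiberg bond orders in the IAO basis, at B3LYP-D3(BJ)/def2-SVP. On this scale, the share of its change in bond order that C4-C2 has made at the transition state of the (methoxycarbonyl)methyl member, 23%, is larger than that at the transition state of the propanoyl member, 14%.

The other forming bond, C6-C3, ends on the terminal alkene carbon next to C2. For this bond, the share of its change in bond order that C6-C3 has made at the transition state of the (methoxycarbonyl)methyl member, 25%, and that at the transition state of the propanoyl member, 26%, are about the same.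

Each member can then be read on its own. Within the (methoxycarbonyl)methyl member, at the transition state of the (methoxycarbonyl)methyl member, C6-C3 and C4-C2 are about equally far along, and C4-C2 at the transition state of the (methoxycarbonyl)methyl member, 2.42 Å, is shorter than C6-C3, 2.50 Å. For the other member, C6-C3 at the transition state of the propanoyl member, 2.47 Å, is shorter than C4-C2, 2.54 Å. As for the position along the path, the transition state is early in both members.

Where the step ends, the reaction energy in electronic energy between the separate, relaxed molecules of the two sides at ωB97M-V/def2-TZVP//B3LYP-D3(BJ)/def2-SVP in the gas phase for the (methoxycarbonyl)methyl member, -77.1 kcal/mol, is lower than that for the propanoyl member, -75.8 kcal/mol.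

Does the C4-C2 distance at the transition state go along with the barrier in this pair?

In this pair the lower barrier in electronic energy above the separated molecules at ωB97M-V/def2-TZVP//B3LYP-D3(BJ)/def2-SVP in the gas phase goes with the longer C4-C2 distance at the transition state.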